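What could the forecaster see? It had the drawn structures and the bonds that change, and it had no energy and no length from any calculation. The step as drawn is `CC[N:8](CCC[CH2:6][Br:1])[C@@H]1CCN(c2c(F)cc3c(=O)c(C(=O)O)cn(C4CC4)c3c2OC)C[C@H]1C>>CC[N+:8]1([C@@H]2CCN(c3c(F)cc4c(=O)c(C(=O)O)cn(C5CC5)c4c3OC)C[C@H]2C)CCC[CH2:6]1.[Br-:1]`. In the reactant, N8 carries an ethyl group, a carbon of a six-membered ring and a chain of four carbons. The far end of that chain, C6, bears Br1. N8-C6 forms and C6-Br1 breaks. The products are a cation with a new five-membered ring and a bromide anion. Read left to right, the step is a ring closure in which an amine displaces bromide from its own chain.

What has to be known? There are three things: how high the barrier is, and how long each of the two changing bonds is at the transition state. The forecaster had only reasoning to offer on these. It reasoned that a neutral reactant giving a cation and an anion would have to pay for separating charge. The forecaster thought the short tether should keep N8, C6 and Br1 from a straight line. It expected a further cost from forming a quaternary centre at N8. The forecaster reasoned that the ring closure and the good leaving group should lower the barrier. On the lengths, the forecaster reasoned that bromide would have to be pulled far off before the charge separation paid. It expected a strongly stretched C6-Br1 bond at the transition state. It also expected an N8-C6 bond fairly advanced but clear of its final length.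

Now the calculation. Geometries and energies come from OrbMol v2, a neural network potential. Read free energy (298 K, 1 atm, low modes after Grimme), gas phase, counted from the minimum at the reactant end of the path, unless said otherwise.

How high is the climb? The calculation finds a barrier of 25.4 kcal/mol. The blind forecast of 25.0 kcal/mol for the barrier proved 0.4 kcal/mol too low. And what of the step as a whole? Next comes a reaction energy that comes to 1.7 kcal/mol between the minima at the two ends of the path, where the products lie together as an ion pair. Only one starting conformer was followed.

What can be said of the two bonds at the saddle point? The Wiberg bond orders come from GFN2-xTB. The optimised structure has an N8-C6 bond order of 0.35 at the transition state, beside a C6-Br1 bond order of 0.54.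

Bond orders are one measure, and distances are the other. How far apart are N8 and C6? The product shows an N8-C6 distance of 1.51 Å at the product end of the path, and the transition state shows an N8-C6 distance of 2.00 Å at the transition state. The forecast of 2.05 Å for N8-C6 proved 0.05 Å too long.

And the carbon-bromine bond? The reactant shows a C6-Br1 distance of 1.95 Å at the reactant end of the path, and the transition state shows a C6-Br1 distance of 2.49 Å at the transition state. The forecast of 2.60 Å for C6-Br1 proved 0.11 Å too long. The potential was trained to reproduce ωB97M-V/def2-TZVPD. The reaction energy is uphill only because nothing solvates the ions in the gas phase: in a polar solvent such a ring closure runs downhill, to the ammonium salt.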